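Two bonds have to be made in `Cl[C:2]1=[CH:1]C[CH:4]=[CH:5]1.CC1(C)CC(C)(C)[C:9]1=[S:8]>>CC1(C)CC(C)(C)[C:9]12[C@@H:4]1C[C@@H:1]([C:2](Cl)=[CH:5]1)[S:8]2`: C4-C9 and C1-S8. The carbon-sulfur double bond C9-S8 drops to a single bond. In the five-membered ring of `Cl[C:2]1=[CH:1]C[CH:4]=[CH:5]1`, C2-C1 and C4-C5 each drop to a single bond, and C5-C2 rises to a double bond. The chlorine stays on C2, and the methylene carbon keeps its bonds to C1 and C4. In `CC1(C)CC(C)(C)[C:9]1=[S:8]`, C9 belongs to a four-membered ring, and it stays in that ring.

As drawn, from left to right, this step is a hetero-Diels-Alder reaction of a diene with a thiocarbonyl compound.

What is open is the height of the climb to the saddle point, and one saddle point carries several correct figures. Which kind of energy is quoted? From which starting point is it counted? And where does the step end?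

The first question needs a convention. Unless the sentence names something else, read every energy as electronic energy at ωB97M-V/def2-TZVP on geometries from B3LYP-D3(BJ)/def2-SVP in the gas phase and every barrier as measured from the separated molecules. The calculation assigns this saddle point a 14.6 kcal/mol barrier above the separated molecules, in electronic energy at ωB97M-V/def2-TZVP//B3LYP-D3(BJ)/def2-SVP in the gas phase.

What happens once vibrations enter the count? Zero-point energy comes first, and the calculation arrives at a 16.4 kcal/mol barrier above the separated molecules, in electronic energy with zero-point energy at ωB97M-V/def2-TZVP//B3LYP-D3(BJ)/def2-SVP in the gas phase. Enthalpy is the next kind, and this saddle point then carries a 15.6 kcal/mol barrier above the separated molecules, in enthalpy at ωB97M-V/def2-TZVP//B3LYP-D3(BJ)/def2-SVP in the gas phase.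

And the quantity that enters a rate? The free energy of activation is the difference in Gibbs free energy between the transition state and the chosen starting point, at a given temperature and standard state. The harmonic treatment of every vibration yields a 30.6 kcal/mol barrier above the separated molecules, in free energy (harmonic, 1 atm) at ωB97M-V/def2-TZVP//B3LYP-D3(BJ)/def2-SVP in the gas phase. The low modes come next, with a 30.8 kcal/mol barrier above the separated molecules, in free energy (low modes after Grimme, 1 atm) at ωB97M-V/def2-TZVP//B3LYP-D3(BJ)/def2-SVP in the gas phase. The standard state is the last choice, and the harmonic route arrives at a 28.7 kcal/mol barrier above the separated molecules, in free energy (harmonic, 1 M) at ωB97M-V/def2-TZVP//B3LYP-D3(BJ)/def2-SVP in the gas phase. Its counterpart for the low modes is a 29.0 kcal/mol barrier above the separated molecules, in free energy (low modes after Grimme, 1 M) at ωB97M-V/def2-TZVP//B3LYP-D3(BJ)/def2-SVP in the gas phase.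

From where is all this counted? Each figure so far starts at the separated molecules. The two partners also form a complex, and that minimum at the reactant end of the path is a zero of its own. Counted from there, the calculation reports a 19.6 kcal/mol barrier above the complex of the two partners, in electronic energy at ωB97M-V/def2-TZVP//B3LYP-D3(BJ)/def2-SVP in the gas phase. The same zero carries a 23.4 kcal/mol barrier above the complex of the two partners, in free energy (low modes after Grimme, 1 atm) at ωB97M-V/def2-TZVP//B3LYP-D3(BJ)/def2-SVP in the gas phase. How far apart do the two zeros lie? Counted from the complex of the two partners the barrier in electronic energy at B3LYP-D3(BJ)/def2-SVP in the gas phase is 7.5 kcal/mol higher than counted from the separated molecules. Keep basis-set superposition in mind: with a double-zeta basis, partners that sit close use each other's basis functions, so the complex and the saddle point both come out a few kcal/mol too low relative to the separated molecules.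

Where does the step lead? The path ends at `CC1(C)CC(C)(C)C12S[C@H]1C[C@@H]2C=C1Cl`. The path shows a reaction energy of -14.7 kcal/mol between the minima at the two ends of the path, in electronic energy at B3LYP-D3(BJ)/def2-SVP in the gas phase. The step has a reaction energy of -19.6 kcal/mol between the minima at the two ends of the path, in electronic energy at ωB97M-V/def2-TZVP//B3LYP-D3(BJ)/def2-SVP in the gas phase.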